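In `CC(=O)OC[N+:1]([BH-:5](C)C)=[C:3](C)C>>CC(=O)OC[N:1]([B:5](C)C)[CH:3](C)C`, the bond H5-C3 has to be made and the bond B5-H5 has to be broken: the hydrogen H5 leaves boron B5 and arrives on carbon C3, and in the same step C3-N1 drops to a single bond. The reactant is an overall neutral molecule with two formal charges, positive on nitrogen N1 and negative on boron B5, and these two atoms are directly joined by the single bond B5-N1. Boron B5 is four-coordinate and bears two methyl groups beside H5. Nitrogen N1 is double-bonded to C3 and bears, as its third substituent, a methylene group whose oxygen belongs to an acetate ester. Carbon C3 bears two methyl groups and no hydrogen. Both B5 and C3 are bonded to N1, and the hydrogen passes between these two neighbours of the same nitrogen. The product carries no formal charges: C3 now bears the former H5 and is a saturated carbon, and B5 is three-coordinate.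

Of this reaction's class 57 reactions are computed by us and summarised on a card (the numbers of one class's reactions, counted together); each is, as drawn, a hydride shift from boron to carbon in the Lewis adduct of a borane and an imine; they all start from the adduct of borane, dimethylborane, or another borane with a hydrogen on boron, and the N-methylimine of cyclobutanone, an imine of formaldehyde, an imine of acetone, or an N-methyl ketimine with two identical carbon groups on the imine carbon, and have their barrier counted from that adduct, not from the free reactants. A barrier counts from the minimum at the reactant end of the path; all energies are electronic, at ωB97M-V/def2-TZVP//B3LYP-D3(BJ)/def2-SVP in the gas phase. On the card the middle eight tenths of the barriers run from 20.9 kcal/mol to 28.8 kcal/mol, around a median of 25.1 kcal/mol. The card checks itself: one member is left out and estimated by the median of the rest, and so each in turn; the mean miss is 2.6 kcal/mol, and for 49% of the members the estimate comes within two kcal/mol. Estimated from the other members alone, this reaction's barrier is 25.1 kcal/mol. 22.1 kcal/mol is the barrier from this reaction's own calculation. Against the card's middle eight tenths this barrier lies inside the span. The estimate missed by 3.0 kcal/mol, too high; that is about as large as the card's mean error of 2.6 kcal/mol. At the saddle point, H5-C3 measures 1.88 Å to 1.99 Å in eight of ten of the card's reactions, 1.92 Å by the card's estimate and 1.97 Å in the calculation; B5-H5 measures 1.25 Å to 1.27 Å in eight of ten of the card's reactions, 1.26 Å by the card's estimate and 1.26 Å in the calculation.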